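Start with what sits on the reacting atoms in `N[O:8][CH3:5].C[C:6](C)=[CH:7]O>>C[C:6](C)([C@@H:7](O)[O:8]N)[CH3:5]`. In the molecule on the left, `[CH3:5][O:8]N`, O8 carries the methyl carbon C5 and an amino group. The molecule on the right, `C[C:6](C)=[CH:7]O`, is an enol: C6 carries two methyl groups, C7 carries a hydroxyl group and one hydrogen, and a double bond joins C6 to C7. A carbon-carbon bond forms, a carbon-oxygen bond forms, a carbon-oxygen bond breaks and a carbon-carbon double bond becomes a single bond: this pattern the step shares with the other members of its class, steps that start from two molecules, all from a public data set, all recomputed at one level. Membership goes by the changing bonds and by which of them share an atom, not by what else the molecules bear; the largest member has 10 non-hydrogen atoms. The methyl carbon C5 is the atom that changes partner. C5-O8 breaks and C5-C6 forms, which puts C5 on the carbon that already carries two methyl groups. O8-C7 forms, which gives the oxygen a new carbon partner at the hydroxyl-bearing end of the double bond. C6-C7 drops to a single bond. Each end of that double bond takes up one atom of the broken C5-O8 bond, and nothing is split off: the two molecules become one. At the saddle point, C5, C6, C7 and O8 form a ring of four atoms. In the product, `C[C:6](C)([CH3:5])[C@@H:7](O)[O:8]N`, the new bonds make C6 a carbon with three methyl groups beside C7, and C7 a carbon bearing one hydrogen, the hydroxyl group and O8, with the amino group on O8. C7 is drawn as a stereocentre with one configuration. In this class two molecules meet at the saddle point; level, geometries and harmonic frequencies: B3LYP-D3(BJ)/def2-SVP; ideal gases, 298.15 K, 1 atm each; barriers count from the separated molecules. Three terms lead from the electronic barrier to the free energy of activation: zero-point energy, thermal enthalpy, and minus the temperature times the entropy, each as a change. In free energy the barrier of this step reads 77.2 kcal/mol, in electronic energy 66.0 kcal/mol: they differ by the correction, +11.2 kcal/mol. +12.7 kcal/mol is the entropy term by itself: where two molecules moved and turned freely, one unit does so at the saddle point, and the rest has become vibration. Among 170 steps of this class the correction runs from +9.8 kcal/mol to +14.2 kcal/mol in four cases of five, with +12.6 kcal/mol as its median; the step told here lies inside that range. For a further step of the class: its electronic barrier plus 12.6 kcal/mol, margin 2.8 kcal/mol: enough in at least four of five counted steps. Checked on this step itself: 78.6 kcal/mol from the rule, 77.2 kcal/mol from the calculation, a distance of 1.4 kcal/mol, inside the margin. This step's electronic barrier is better taken from ωB97M-V/def2-TZVP, which on the same geometries gives 73.4 kcal/mol.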